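What sits on the reacting atoms? In the azide `C[N:7]=[N+:8]=[N-:1]` a methyl group stands on N7, N8 is the middle nitrogen and N1 is the free end. In the alkene partner `CC(=O)O[C:3]1=[CH:4]CCC1` the double bond C4-C3 lies inside a five-membered carbon ring; C3 bears the oxygen of the acetate group, and C4 bears one hydrogen.

Which bonds must change? To reach `CC(=O)O[C@:3]12CCC[C@H:4]1[N:7](C)[N:8]=[N:1]2`, N7-C4 forms and N1-C3 forms, while C4-C3 and N7-N8 each drop to a single bond. At the transition state the reacting atoms make a ring of five.

How high would one place the climb from the structures alone? The forecaster reasoned that the acetate oxygen pushes electron density toward C4. It reasoned that the natural pairing would join N7 to C3 and N1 to C4, the reverse of the pairing at hand. The barrier should therefore lie above that of the other orientation. The forecaster thought that the acetate group and the ring would get in the way of N1 at C3, and that the methyl group on N7 would come over the ring. It argued that bending the linear azide would cost energy as well.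

What would the reaction energy be? The forecaster expected a clear release of energy from turning two pi bonds into two sigma bonds. It thought that this release would be trimmed by the stabilisation the azide gives up and by the fused ring system.

Which convention applies to the energies? Throughout, the level is ωB97M-V/def2-TZVP//B3LYP-D3(BJ)/def2-SVP in the gas phase and the energies are given in electronic energy, unless something else is named; a barrier is counted from the separated molecules.

For the saddle point the calculation finds a barrier in electronic energy above the separated molecules at ωB97M-V/def2-TZVP//B3LYP-D3(BJ)/def2-SVP in the gas phase that comes to 17.0 kcal/mol. On the height of the climb: the blind forecast of 24.0 kcal/mol for the barrier in electronic energy above the separated molecules at ωB97M-V/def2-TZVP//B3LYP-D3(BJ)/def2-SVP in the gas phase came out 7.0 kcal/mol too high. Between the two sides lies a reaction energy in electronic energy between the separate, relaxed molecules of the two sides at ωB97M-V/def2-TZVP//B3LYP-D3(BJ)/def2-SVP in the gas phase that comes to -39.1 kcal/mol. The blind forecast of -30.0 kcal/mol for the reaction energy in electronic energy between the separate, relaxed molecules of the two sides at ωB97M-V/def2-TZVP//B3LYP-D3(BJ)/def2-SVP in the gas phase came out 9.1 kcal/mol too high.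

What does the kind of energy do to the barrier? As a start, going from electronic energy to electronic energy with zero-point energy at B3LYP-D3(BJ)/def2-SVP in the gas phase raises the barrier, counted from the separated molecules, by 1.2 kcal/mol. Next, going from electronic energy to enthalpy at B3LYP-D3(BJ)/def2-SVP in the gas phase moves the barrier, counted from the separated molecules, by 0.4 kcal/mol, which counts as about the same. With the free energy, going from electronic energy to free energy (harmonic, 1 atm) at B3LYP-D3(BJ)/def2-SVP in the gas phase raises the barrier, counted from the separated molecules, by 14.7 kcal/mol. With the low modes treated after Grimme, the same saddle point has a barrier in free energy (low modes after Grimme, 1 atm) above the separated molecules at ωB97M-V/def2-TZVP//B3LYP-D3(BJ)/def2-SVP in the gas phase that comes to 31.7 kcal/mol.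

The standard state of a free energy for dissolved species is a fixed concentration of one mole per litre for each species, in place of a fixed pressure.

With that standard state the same saddle point stands at a barrier in free energy (harmonic, 1 M) above the separated molecules at ωB97M-V/def2-TZVP//B3LYP-D3(BJ)/def2-SVP in the gas phase that comes to 29.8 kcal/mol.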